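What does this step cost, and how far does that number differ when I change the level of theory?

Start with the drawing, `Clc1ccccc1[N:2]=[N+:8]=[N-:9].COC(=O)C[C:3]#[CH:7]>>COC(=O)C[c:3]1[n:9][n:8][n:2](-c2ccccc2Cl)[cH:7]1`, and read off what sits on or next to the reacting atoms. N2 is the azide nitrogen that carries the aromatic ring, and that ring has a chlorine on the carbon next to the one bonded to N2. N9 is the terminal nitrogen of the azide, and N8 stands between the two. The alkyne has two different ends: C7 carries only a hydrogen, while C3 carries a methylene group that leads on to the methyl ester. In the product N2 is bonded to C7 and N9 is bonded to C3, so two bonds form, N2-C7 and N9-C3, and a five-membered ring closes through N2, N8, N9, C3 and C7. The chlorinated ring stays on N2, the ester side chain stays on C3, and the hydrogen stays on C7.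

As drawn, from left to right, this step is a 1,3-dipolar cycloaddition of an azide to an alkyne.

Two things are open now. How high is the barrier on the way from the two molecules to this ring? And what does each level of theory give for that same saddle point?

The saddle point and the minima on both sides were optimised at B3LYP-D3(BJ)/def2-SVP, and each further level is a single point on those structures. For everything that comes next, unless the sentence names something else, read every energy as electronic energy at B3LYP-D3(BJ)/def2-SVP in the gas phase and every barrier as measured from the separated molecules. For our azide and alkyne, the calculation gives a 13.1 kcal/mol barrier in electronic energy above the separated molecules at B3LYP-D3(BJ)/def2-SVP in the gas phase. The whole step, from the two molecules to the ring, comes out as a -74.6 kcal/mol reaction energy in electronic energy between the separate, relaxed molecules of the two sides at B3LYP-D3(BJ)/def2-SVP in the gas phase.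

Now take the other levels, one functional after another and then one basis set after another. The first set of single points yields a 20.9 kcal/mol barrier in electronic energy above the separated molecules at M06-2X/def2-TZVP//B3LYP-D3(BJ)/def2-SVP in the gas phase. For the whole step, they give a -72.0 kcal/mol reaction energy in electronic energy between the separate, relaxed molecules of the two sides at M06-2X/def2-TZVP//B3LYP-D3(BJ)/def2-SVP in the gas phase. With B3LYP-D3(BJ)/def2-SVP as the reference, M06-2X/def2-TZVP//B3LYP-D3(BJ)/def2-SVP gives a barrier, counted from the separated molecules, that is 7.8 kcal/mol higher, in electronic energy in the gas phase.

Keep that basis set and change the functional. The same saddle point now carries a 20.1 kcal/mol barrier in electronic energy above the separated molecules at ωB97X-D/def2-TZVP//B3LYP-D3(BJ)/def2-SVP in the gas phase. The ring product comes with a -74.6 kcal/mol reaction energy in electronic energy between the separate, relaxed molecules of the two sides at ωB97X-D/def2-TZVP//B3LYP-D3(BJ)/def2-SVP in the gas phase. With B3LYP-D3(BJ)/def2-SVP as the reference, ωB97X-D/def2-TZVP//B3LYP-D3(BJ)/def2-SVP gives a barrier, counted from the separated molecules, that is 7.0 kcal/mol higher, in electronic energy in the gas phase.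

Finally, keep that functional and change the basis set. Here the saddle point carries an 18.0 kcal/mol barrier in electronic energy above the separated molecules at ωB97X-D/6-311+G(d,p)//B3LYP-D3(BJ)/def2-SVP in the gas phase. The ring product comes with a -76.8 kcal/mol reaction energy in electronic energy between the separate, relaxed molecules of the two sides at ωB97X-D/6-311+G(d,p)//B3LYP-D3(BJ)/def2-SVP in the gas phase. With B3LYP-D3(BJ)/def2-SVP as the reference, ωB97X-D/6-311+G(d,p)//B3LYP-D3(BJ)/def2-SVP gives a barrier, counted from the separated molecules, that is 4.9 kcal/mol higher, in electronic energy in the gas phase.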